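`CCc1ccc[n:5][c:9]1[N:1]=[N+:4]=[N-:3]>>CCc1ccc[n:5]2[c:9]1[n:1][n:4][n:3]2` and `CC(=O)N(C)c1ccc[n:5][c:9]1[N:1]=[N+:4]=[N-:3]>>CC(=O)N(C)c1ccc[n:5]2[c:9]1[n:1][n:4][n:3]2`.

The two reactions drawn here belong to one class: read from left to right, each is an azide-tetrazole ring closure.

The single change between the two structures is the group on one ring carbon: the ethyl member bears an ethyl group there, and the acetyl(methyl)amino member bears a nitrogen that carries a methyl group and an acetyl group. That ring carbon is bonded to C9: the group sits next to a reacting atom and on no atom that gains or loses a bond. Each reactant is a pyridine with an open azide chain on C9, the ring carbon bonded to the ring nitrogen N5. In the chain, N1 is attached to C9, N4 is the central nitrogen and N3 is the terminal nitrogen. The ring closure joins the end of the chain to the ring: the N5-N3 bond forms, and as drawn no bond breaks. C9-N1 gains double-bond character in the same step. Each product is a bicycle. It holds a five-membered ring of four nitrogen atoms and one carbon atom, fused to a six-membered ring. The two rings share N5 and C9. The ethyl group and the acetyl(methyl)amino group stand unchanged on their ring carbon in the products.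

A gap is called only where it is larger than 1.0 kcal/mol; both kinds of energy rest on the geometries computed at B3LYP-D3(BJ)/def2-SVP, and the harmonic frequencies are computed there too; the level B3LYP-D3(BJ)/def2-SVP and the gas phase apply to every barrier here; both members' barriers are counted from the reactant at its lowest located minimum; 298.15 K and 1 atm, ideal gas, are the conditions of the free energies.

The ethyl member's barrier stands at 19.5 kcal/mol and the acetyl(methyl)amino member's at 21.1 kcal/mol in electronic energy; the ethyl member's is the lower by 1.6 kcal/mol.

In free energy one finds a barrier of 19.8 kcal/mol for the ethyl member and of 22.4 kcal/mol for the acetyl(methyl)amino member: the two lie 2.6 kcal/mol apart, and the ethyl member has the lower barrier.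

The change from electronic energy to free energy moves the ethyl member's barrier by +0.3 kcal/mol and the acetyl(methyl)amino member's by +1.3 kcal/mol; the acetyl(methyl)amino member's barrier less the ethyl member's makes a gap of +1.6 kcal/mol before the change and of +2.6 kcal/mol after, a move of 1.0 kcal/mol.

Taking the counted pairs of the class together, 424 pairs of 368 reactions, a gap moves by 0.1 kcal/mol in the median where a barrier moves by 0.3 kcal/mol (sizes alone), and by 0.3 kcal/mol or less in eight pairs of ten; counted over the 82 pairs whose gap is called in electronic energy: the same order in free energy in 79, the other order in none, too close to call in 3; the count takes in this pair too.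

If a further pair of this class is in question, carry the gap over from electronic energy to free energy unchanged and allow 0.3 kcal/mol, which covers eight cases of ten; a single barrier is another matter: its median move, 0.3 kcal/mol, is at least twice the gap's, 0.1 kcal/mol; none of these numbers says how accurate the harmonic treatment is.

This pair's own move of the gap, 1.0 kcal/mol, lies beyond the 0.3 kcal/mol that covers eight cases of ten; the pair's order holds: the ethyl member has the lower barrier in electronic energy and in free energy.

How often such an estimate holds was counted on some computed cases of the class; for further cases it may hold less often.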